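Note to self, start with what sits at the reacting atoms, as drawn: `[BH3-:4][NH3+:3].COC[C:7](c1ccc(F)cc1)=[O:2]>>[BH2:4][NH2:3].COC[C@@H:7](c1ccc(F)cc1)[OH:2]`. The step drawn here, read from left to right, is a transfer of two hydrogens from an amine borane to a carbonyl group.

The amine borane is `[BH3-:4][NH3+:3]`, ammonia borane. B4 and N3 are joined by a single bond. B4 has a formal minus charge and three hydrogens, H4 among them. N3 has a formal plus charge and three hydrogens, H3 among them. Each of these two atoms has hydrogens and the other as its neighbours, and that is all.

The carbonyl partner is the ketone `COC[C:7](=[O:2])c1ccc(F)cc1`. C7 carries O2 by a double bond, and O2 has C7 as its one neighbour. The two other groups on C7 are a six-membered benzene ring with fluorine para to C7, and a methylene carbon bearing a methoxy group, so an ether oxygen stands two bonds from C7.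

Now the bonds. Two bonds form: H4-C7 and H3-O2. Two break: B4-H4 and H3-N3. C7-O2 drops to a single bond. H4 starts on boron and ends on carbon; H3 starts on nitrogen and ends on oxygen. The benzene ring, the fluorine and the methoxymethyl arm stay as drawn on both sides.

New in the alcohol `COC[C@H:7]([OH:2])c1ccc(F)cc1`: O2 bears the former H3 as a hydroxyl group, and C7 bears the former H4 and is a stereocentre, drawn with one configuration. The other product, `[BH2:4][NH2:3]`, is uncharged as drawn, with two hydrogens left on B4 and two on N3.

Both barriers are electronic energies in the gas phase, counted from the complex of the two partners, on geometries from B3LYP-D3(BJ)/def2-SVP. From the separated molecules this step's barrier at B3LYP-D3(BJ)/def2-SVP reads 1.5 kcal/mol; they first bind to a complex 12.2 kcal/mol below them, and from that complex the barriers here are counted. Keep basis-set superposition in mind: with a double-zeta basis, partners that sit close use each other's basis functions, so the complex and the saddle point both come out a few kcal/mol too low relative to the separated molecules. The barrier of this step: 13.7 kcal/mol at B3LYP-D3(BJ)/def2-SVP; 15.1 kcal/mol at B3LYP-D3(BJ)/def2-TZVP; the move, +1.4 kcal/mol. For that change the class's median is +1.4 kcal/mol over 155 steps computed alike; eight of ten lie between +0.7 kcal/mol and +1.9 kcal/mol; this step lies inside that span. In eight of ten or more of these steps the class's median, added to the barrier at B3LYP-D3(BJ)/def2-SVP, gave the barrier at B3LYP-D3(BJ)/def2-TZVP to within 0.7 kcal/mol: on a next step of the class computed alike allow for that much. For this step the sum is 15.1 kcal/mol and the barrier at B3LYP-D3(BJ)/def2-TZVP 15.1 kcal/mol: 0.0 kcal/mol apart, within the allowance; without the median added the miss is 1.4 kcal/mol; this step is itself among the 155 steps counted.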